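On seeing the structures, the forecaster thought of a four-centre exchange in which the hydroxy(methyl)amino group would change its carbon partner. The forecaster reasoned that a ring of this kind should be costly in itself, and it reasoned that the groups on nitrogen could soften that cost but should leave its core in place. The forecaster judged the product side to be costly as well, because the cumulated imine fragment would be a high-energy species. In the forecaster's view the new carbon-nitrogen bond would repay only a small part of that cost, since the nitrogen would give up its conjugation with the imine group. From these two arguments a barrier on the high side was expected. The forecaster inferred that a reaction so demanding in energy should have a late transition state. It pictured the carbon-carbon bond as largely broken there, and it pictured the new bond to nitrogen as nearly formed. The breaking bond was expected to be stretched beyond bonding distance, and the forming bond was expected to be somewhat shorter than that. The forecaster argued that bonding to nitrogen would set in while the carbon-carbon bond was still being cut.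

The structures themselves say the following. The reactant is `[H]/N=[C:1](/[C:4](=C)[CH:7]=C)[N:8](C)O`. In it C1 is the imine carbon; it is bonded to N8, which bears a methyl and a hydroxy group, and to C4. C4 bears a terminal methylene group and the vinyl group, whose inner carbon is C7. The products are `C=[CH:7][N:8](C)O` and `C=[C:4]=[C:1]=N`. Between reactant and products N8-C7 forms, while C4-C7 breaks and N8-C1 breaks. C1-C4, drawn single in the reactant, rises to a double bond in the cumulated product. The reacting atoms N8, C1, C4 and C7 form a ring of four atoms at the transition state.

The RGD1 data set reports no path followed from this saddle point at a DFT level; it assigned the saddle point to this reaction with a trained classifier. The saddle point and the energies are the set's: electronic energies at B3LYP-D3/TZVP in the gas phase, each side as the set optimised it, each molecule on its own. Ours, at B3LYP-D3(BJ)/def2-SVP on the set's geometries, are the bond orders (Wiberg, IAO basis) and the IAO charges.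

The geometry of the four-membered ring comes before the energies, and the bond to nitrogen that forms is taken up at once. The optimised saddle point has N8-C7 at 1.55 Å at the transition state. On this distance, the forecast of 2.00 Å for N8-C7 came out 0.45 Å too long. The carbon-carbon bond that breaks appears as C4-C7 at 2.00 Å. The forecast of 2.10 Å for C4-C7 came out 0.10 Å too long, which counts as a hit. The remaining bond of the ring that breaks is found as N8-C1 at 1.58 Å.

The bond orders describe the same picture in another currency. The analysis shows N8-C7 with a bond order of 0.82 and C1-C4 with a bond order of 1.19. For the two breaking bonds, the bond order of C4-C7 at the transition state, 0.46, is smaller than that of N8-C1, 0.75. Each bond order can be set against its values in reactant and products, which gives a share of change for each bond. For the forming bond, N8-C7 stands at 72% of its change in bond order at the transition state. For the two bonds that break, C4-C7 stands at 57% of its change in bond order, and N8-C1 stands at 33% of its change in bond order. Of the two bonds at nitrogen, at the transition state, N8-C7 is further along than N8-C1. Averaged over the ring, the three forming and breaking bonds have made 54% of their change in bond order on average at the transition state, and the spread among the bonds is expressed by a synchronicity of 0.81 at the transition state. As to the position of the saddle point between the two sides, the blind forecast that the transition state would be late does not hold: this is a central transition state.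

The energies close the account. The fragmentation into two molecules comes with a reaction energy of 48.9 kcal/mol. For the back reaction the data set yields a reverse barrier of 41.3 kcal/mol above the separate products. In the forward direction the saddle point stands as a 90.2 kcal/mol barrier above the reactant. Against this value, the blind forecast of 52.0 kcal/mol for the barrier came out 38.2 kcal/mol too low.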